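Notes on the step `C[C@@H:7](O)C[C:6](N)=[O:9]>>C[C@@:7]1(O)C[C@@:6]1(N)[OH:9]`: the bonds to make are C7-C6 and O9-H7, the bond to break is C7-H7, and C6-O9 drops to a single bond. By its class are meant the steps of two public data sets, computed anew, that share its pattern of bonds formed, broken and changed in order between the same elements.

The reactant is an open-chain hydroxy amide with four carbons in its backbone. C7 is a secondary alcohol carbon: it bears a methyl group, a hydroxyl group, H7 and the methylene carbon of the chain. C6 is the carbon of a primary amide: it bears the amino group, O9 as the carbonyl oxygen, and that same methylene carbon. C7 and C6 have this methylene as their one neighbour in common, and the reactant has no bond between them. O9 carries no hydrogen in the reactant. The methylene carbon, the methyl group, the hydroxyl group on C7 and the amino group all stay out of the list of bonds that change. Neither side has a formal charge drawn on it, and both structures hold the same atoms, so the step is an isomerisation of a single molecule. At the saddle point the reacting atoms C7, C6, O9 and H7 form a ring of four atoms. The product is a three-membered carbon ring made of C7, C6 and the methylene carbon, where C7 bears the methyl and hydroxyl groups and C6 bears the amino group and a new hydroxyl group, O9-H7. The drawing gives C7 a defined configuration in both structures and C6 one in the product alone.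

Counted from the minimum at the reactant end of the path: electronic energies, gas phase, geometries from B3LYP-D3(BJ)/def2-SVP throughout. This step's barrier reads 85.2 kcal/mol at M06-2X/def2-TZVP and 84.5 kcal/mol at ωB97M-V/def2-TZVP, a move by -0.7 kcal/mol. Of its class 95 steps are computed alike: for them that move has a median of -0.4 kcal/mol, and eight of ten lie between -1.8 kcal/mol and +0.6 kcal/mol: this step lies inside that span. Between M06-2X/def2-TZVP and ωB97M-V/def2-TZVP the class's median move is small, -0.4 kcal/mol: on a next step of this class computed alike it is the allowance that counts: 1.4 kcal/mol around the barrier at M06-2X/def2-TZVP with the median added, as in eight of ten or more of these steps. On this step itself 85.2 kcal/mol with the median added gives 84.8 kcal/mol, 0.3 kcal/mol from the 84.5 kcal/mol at ωB97M-V/def2-TZVP: within that allowance; without the median added the miss is 0.7 kcal/mol; this step is one of the 95 steps counted.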